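`[RhH2+:1]<-1<-2(<-[CH2:2]=[CH:5]2CN(CC#N)C([C@H](C(C)(C)C)N)=O)(<-[P:6](C)(C)c2c([P:3]1(C)C)cccc2)<-[OH]C`

How high is the barrier for this step? Turn to the drawing first, and keep your eye on H1, the atom that travels. `[RhH2+:1]<-1<-2(<-[CH2:2]=[CH:5]2CN(CC#N)C([C@H](C(C)(C)C)N)=O)(<-[P:6](C)(C)c2c([P:3]1(C)C)cccc2)<-[OH]C>>[RhH+:1]<-1(<-[OH]C)([C@@H:5](CN(CC#N)C([C@H](C(C)(C)C)N)=O)[CH3:2])<-[P:3](c2ccccc2[P:6]1(C)C)(C)C` The step is a hydride shift from a cationic rhodium dihydride to the end carbon of a bound alkene. Which atoms does the metal carry? In the starting complex Rh1 carries bis(dimethylphosphino)benzene and methanol. You also find two hydrides on Rh1, one of them called H1 here, and the alkene held side-on through C2 and C5. The side chain at C5 runs through a methylene to an amide nitrogen that bears a cyanomethyl group, and the amide carbonyl leads on to a stereocentre holding an amino group and a tert-butyl group. A neural network potential named OrbMol v2 gave coordinates and energies. The complex bears a single positive charge overall, and no counterion was included. The alkene starts lined up with the bond from Rh1 to H1, so no turn is in the barrier. At the end of the step, C5 sits on Rh1 as a metal alkyl carbon, C2 is a methyl group carrying the former H1, and the methanol, the unnamed hydride and both phosphorus atoms stay on the metal. C2-H1 forms while Rh1-H1 and Rh1-C2 turn into an agostic contact.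

The forecaster, shown a note on the starting form, the drawing and the kind of step but no number, began at the metal, judging Rh1 a cationic, electron-poor centre, little crowded by the methyl groups on the rigid diphosphine. It took the hydride opposite a strong phosphorus donor to be weakly held and reactive, with H1 already lined up with the alkene and little reorganisation to pay for. Moving H1 to the unsubstituted C2 put the amide-bearing chain on a secondary metal alkyl at C5, which it counted as some cost in strain, offset only modestly by partial positive character at C5. The polarised alkene and the driving force of a new carbon-hydrogen bond still argued, in its view, for an early, easy saddle point. It recalled such insertions in cationic rhodium dihydrides as very facile, thought the weakly held methanol could shift to ease the change, and allowed that some hydrogen bonding from the side chain might be lost on the climb. It therefore committed to a small barrier, with the metal-hydrogen bond stretched only slightly and H1 still clearly nearer the metal than C2.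

Now you can set that forecast beside the calculation. OrbMol v2 imitates ωB97M-V/def2-TZVPD, and a small network trained at that level on similar steps corrected the electronic energies. Zero-point energy is missing from the electronic energies, while a hydrogen moves in this step. Gas-phase electronic energy is meant, measured from the starting minimum. The calculation gives a climb of 5.4 kcal/mol to the saddle point. One initial conformer underlies the barrier. On the barrier the forecaster named 5.0 kcal/mol, which is 0.4 kcal/mol too low. Forms with the ligands rearranged were not computed. End minus start is 0.8 kcal/mol, too little to call one the lower.

What does the travelling hydrogen do on the way? Rh1-H1 measures 1.63 Å in the transition state, against 1.58 Å in the reactant form and 1.86 Å in the product form. For Rh1-H1 in the transition structure the forecast was 1.66 Å, 0.03 Å too long. And the metal's hold on the alkene carbons? At the transition state Rh1-C2 is 2.25 Å; it is 2.27 Å in the reactant form and 2.32 Å in the product form. Rh1-C5 is 2.14 Å at the saddle and 2.06 Å in the product form. C5-C2 passes from 1.37 Å through 1.42 Å at the saddle to 1.50 Å. The angle C5-Rh1-H1 is about 105° in the reactant form, about 80° at the saddle and 70° in the product form. What of the phosphorus atoms? In the reactant form Rh1-P3 is 2.36 Å, at the saddle point 2.31 Å, in the product form 2.23 Å. Rh1-P6 passes from 2.25 Å through 2.29 Å in the transition structure to 2.34 Å. Where does H1 finish? The drawing leaves it out, but at the end H1 and C2 are still held by Rh1, an agostic contact. C2-H1 is 1.19 Å in the product form. No length is given for C2-H1 at the saddle point, where the method is less sure.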